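Which bonds have to be made and broken, and between which labelled atoms, in `N#CC[n:2]1[n:1][c:5](-c2ccccc2)[o:7][c:9]1=O>>N#CC[N-:2][N+:1]#[C:5]c1ccccc1.O=[C:9]=[O:7]`? Two have to break, C5-O7 and N2-C9, and none has to be made between atoms that start apart. The step drawn here, read from left to right, is a loss of carbon dioxide from a 1,3,4-oxadiazol-2(3H)-one to a nitrile imine. What do you have at the start? The molecule is `N#CC[n:2]1[n:1][c:5](-c2ccccc2)[o:7][c:9]1=O`, and its ring has five atoms: walk round it and you meet N2, N1, C5, O7 and C9, and then N2 again. Three of those ring atoms are heteroatoms, two nitrogens and one oxygen; the other two, C5 and C9, are carbons. What sits on each of them? N2 bears the cyanomethyl group, whose methylene carbon joins N2 to the cyano group. N1 bears no substituent and is bonded to N2 and C5. C5 bears the phenyl group and is bonded to the ring oxygen O7. C9 is the carbonyl carbon: it holds an exocyclic oxygen and is joined to both N2 and O7. The cyano group and the phenyl group stand outside the list of changing bonds. What does the step do to the ring? Breaking C5-O7 and N2-C9 opens it at two places and leaves two separate molecules. One is `O=[C:9]=[O:7]`, made of C9, O7 and the carbonyl oxygen, and in it C9-O7 rises to a double bond. The other is the open chain `N#CC[N-:2][N+:1]#[C:5]c1ccccc1`: C5-N1 is drawn there as a triple bond, N1 bears a formal positive charge and N2 a formal negative charge. Counted from the reactant at its lowest located minimum: electronic energies, gas phase, geometries from B3LYP-D3(BJ)/def2-SVP throughout. The barrier of this step: 51.9 kcal/mol at B3LYP/def2-SVP; 51.8 kcal/mol at B3LYP-D3(BJ)/def2-SVP; the move, -0.1 kcal/mol. That move has a median of +0.1 kcal/mol in its class (83 steps computed alike) and runs from -0.2 kcal/mol to +0.2 kcal/mol in eight of ten: this step lies inside that span. The class's median move, +0.1 kcal/mol, is small: what counts on a next step of this class computed alike is the allowance: the barrier at B3LYP/def2-SVP with the median added came within 0.3 kcal/mol of the barrier at B3LYP-D3(BJ)/def2-SVP in eight of ten or more of these steps. For this step the sum is 52.0 kcal/mol and the barrier at B3LYP-D3(BJ)/def2-SVP 51.8 kcal/mol: 0.2 kcal/mol apart, within the allowance; taken as it is, the barrier at B3LYP/def2-SVP misses that at B3LYP-D3(BJ)/def2-SVP by 0.1 kcal/mol; this step is itself among the 83 steps counted.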